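A: What the forecaster could see was the drawing of the step, the bonds that change, the level and the medium. What it could not see was any number of the calculation. The drawing is `C[C:6](=[CH2:7])/[C:4](C(F)(F)F)=[CH:8]\[CH3:1]>>C/[C:6]([CH3:7])=[C:4](\C(F)(F)F)[CH:8]=[CH2:1]`.

B: Read the structures for me. Which atoms matter?

A: In the reactant C1 is a methyl carbon that carries H1, and C7 is the methylene end of the C6-C7 double bond. A chain of five carbons links them: C7, C6, C4, C8, C1. C4 carries the trifluoromethyl group and C6 carries a methyl group. In the product C7 is a methyl carbon holding the former H1, and C1 is the end of a vinyl group on C4.

B: And what has to change on the way?

A: H1-C1 breaks and H1-C7 forms. C1-C8 rises to a double bond, C4-C6 rises to a double bond, C8-C4 drops to a single bond and C6-C7 drops to a single bond. The step drawn here, read from left to right, is a [1,5]-sigmatropic hydrogen shift.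

B: How did the forecaster reason about the climb, with only that to go on?

A: The forecaster pictured the chain curling round until C1 and C7 would come close enough to pass H1 across. The forecaster reasoned that a strong carbon-hydrogen bond must weaken before the new one compensates. The forecaster thought the trifluoromethyl group would raise the barrier only slightly.

B: And the shape of the saddle point?

A: The forecaster judged that the two ends of the step would lie close in energy. It expected H1 to be shared equally between C1 and C7 for that reason. Both bonds to H1 should stretch to about one length, and the transition state should be central.

B: Then to the calculation. What are the lengths of the bonds to H1?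

A: The calculation starts from H1-C1 measuring 1.10 Å at the reactant end of the path. Next comes H1-C1 measuring 1.44 Å at the transition state, and the forecast of 1.43 Å for H1-C1 proved 0.01 Å too short, which counts as a hit.

B: The other bond to H1?

A: The optimised structure has H1-C7 measuring 1.42 Å. The forecast of 1.41 Å for H1-C7 proved 0.01 Å too short, which counts as a hit. Side by side, H1-C7 at the transition state, 1.42 Å, and H1-C1, 1.44 Å, are about the same. The finished bond stands at H1-C7 measuring 1.10 Å at the product end of the path.

B: How far have the bonds come, then?

A: Bond orders are Wiberg bond orders in the IAO basis and charges are IAO charges, at B3LYP-D3(BJ)/def2-SVP. The two bonds to H1 show an H1-C7 bond order of 0.47 at the transition state and an H1-C1 bond order of 0.46. Along the carbon chain the computed structure has a C1-C8 bond order of 1.39 and a C4-C6 bond order of 1.37. Beside them stand a C8-C4 bond order of 1.44 and a C6-C7 bond order of 1.37. H1-C7 has covered 49% of the way to its product bond order, and H1-C1 has covered 53% of the way to its product bond order. The two forming and breaking bonds have made 51% of their change in bond order on average, with a synchronicity of 0.96 at the transition state.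

B: So what does the transition state look like?

A: On its position along the path, the blind forecast that the transition state would be central holds: the transition state is central. H1-C1 and H1-C7 are about equally far along at the transition state, and the path runs in one stage.

B: What do the charges on the three atoms of the transfer look like?

A: For C1 there is a charge of -0.39 e on C1 at the reactant end of the path, beside a charge of -0.35 e on C1 at the transition state. For C7 there is a charge of -0.29 e on C7 at the reactant end of the path, beside a charge of -0.35 e on C7 at the transition state. H1 has a charge of 0.14 e on H1 at the reactant end of the path, beside a charge of 0.15 e on H1 at the transition state.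

B: Now the energies. What is the footing?

A: Unless something else is named, an energy here is an electronic energy at ωB97X-D/def2-SVP on geometries from B3LYP-D3(BJ)/def2-SVP in the gas phase and a barrier is counted from the minimum at the reactant end of the path. The step comes with a reaction energy that comes to 3.0 kcal/mol between the minima at the two ends of the path, in electronic energy at ωB97X-D/def2-SVP//B3LYP-D3(BJ)/def2-SVP in the gas phase.

B: What does a continuum medium do to the climb?

A: Going from the gas phase to the SMD (solvation model based on density) continuum model of acetonitrile at B3LYP-D3(BJ)/def2-SVP, in electronic energy, moves the barrier, counted from the reactant at its lowest located minimum, by 0.4 kcal/mol: the two values count as about the same. In the other solvent, going from the gas phase to the SMD (solvation model based on density) continuum model of toluene at B3LYP-D3(BJ)/def2-SVP, in electronic energy, moves the barrier, counted from the reactant at its lowest located minimum, by 0.3 kcal/mol: the two values count as about the same.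

B: And how high is the climb itself?

A: One set of structures, the saddle point and the minima on both sides as optimised at B3LYP-D3(BJ)/def2-SVP, gives a barrier in electronic energy above the minimum at the reactant end of the path in the gas phase of 34.6 kcal/mol at B3LYP-D3(BJ)/def2-SVP, 36.7 kcal/mol at B3LYP/6-31G(d), 38.4 kcal/mol at M06-2X/6-31G(d), 38.5 kcal/mol at ωB97X-D/def2-TZVP and 37.2 kcal/mol at ωB97X-D/def2-SVP. The blind forecast of 36.0 kcal/mol for the barrier in electronic energy above the minimum at the reactant end of the path at ωB97X-D/def2-SVP//B3LYP-D3(BJ)/def2-SVP in the gas phase proved 1.2 kcal/mol too low, which counts as a hit.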